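In `COc1ccc([N@@H+:6](C)[BH3-:7])cc1.O=[C:9]=[O:4]>>COc1ccc([N:6](C)[BH2:7])cc1.O=[CH:9][OH:4]` two bonds have to form, H6-O4 and H7-C9, and two have to break, H6-N6 and B7-H7. H6 passes from N6 to O4, and H7 passes from B7 to C9.

The partner reaction is `C[Si](C)(C)C[N@H+:6](C)[BH3-:7].O=[C:9]=[O:4]>>C[Si](C)(C)C[N:6](C)[BH2:7].O=[CH:9][OH:4]`, with the same labels on the same four bonds. One thing differs: the group on N6, 4-methoxyphenyl in one member and (trimethylsilyl)methyl in the other. That group stands directly on a reacting atom. N6 loses its bond to H6. B7, the neighbour of N6, loses H7. Carbon dioxide, which takes up both hydrogens, is the same in both reactions.

What does this one change do to the height of the barrier? Here the level is ωB97M-V/def2-TZVP//B3LYP-D3(BJ)/def2-SVP in the gas phase, energies are told in electronic energy and a barrier is measured from the separated molecules, save where something else is named. In the calculation, from the (trimethylsilyl)methyl member to the 4-methoxyphenyl member the barrier in electronic energy above the separated molecules at ωB97M-V/def2-TZVP//B3LYP-D3(BJ)/def2-SVP in the gas phase goes down by 2.4 kcal/mol, from 25.1 kcal/mol to 22.7 kcal/mol.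

Where does the group on N6 show at the transition state? By bond order is meant the Wiberg bond order in the IAO basis, by charge the IAO charge, at B3LYP-D3(BJ)/def2-SVP. The bond to take up next is H6-N6, on the atom that carries the group. How does it stand beside H6-O4, the other bond of the same hydrogen? At the transition state of the 4-methoxyphenyl member, H6-O4 and H6-N6 are about equally far along, and H6-O4 and H6-N6 are about equally far along at the transition state of the (trimethylsilyl)methyl member.

Does the change reach B7-H7, one atom further from the group? Set against H6-N6, the picture in the two saddle points is this: at the transition state of the 4-methoxyphenyl member, H6-N6 is less advanced than B7-H7, and at the transition state of the (trimethylsilyl)methyl member, H6-N6 is less advanced than B7-H7.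

How do the two bonds of H7 stand against each other? B7-H7 and H7-C9 are about equally far along at the transition state of the 4-methoxyphenyl member, and H7-C9 and B7-H7 are about equally far along at the transition state of the (trimethylsilyl)methyl member. And H7-C9, on the carbon of the other molecule, beside H6-N6? H7-C9 is further along than H6-N6 at the transition state of the 4-methoxyphenyl member, and at the transition state of the (trimethylsilyl)methyl member, H7-C9 is further along than H6-N6.

Do the two members part anywhere in these bonds and atoms? The two members are about the same in the share of its change in bond order that H6-O4 has made, the share of its change in bond order that H7-C9 has made, the share of its change in bond order that H6-N6 has made, the share of its change in bond order that B7-H7 has made, the charge on H6, the charge on N6, the charge on H7, the charge on C9 and the charge on O4, all at the transition state.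

B7 stands outside that list. What charge does it carry? The charge on B7 at the transition state of the (trimethylsilyl)methyl member, -0.05 e, is more positive than that at the transition state of the 4-methoxyphenyl member, -0.08 e.

The step ends in `O=CO` for both members, beside `BN(C)c1ccc(OC)cc1` in one and `BN(C)C[Si](C)(C)C` in the other. How do the two ends compare? As computed, the reaction energy in electronic energy between the separate, relaxed molecules of the two sides at ωB97M-V/def2-TZVP//B3LYP-D3(BJ)/def2-SVP in the gas phase for the 4-methoxyphenyl member, -0.6 kcal/mol, is lower than that for the (trimethylsilyl)methyl member, 3.4 kcal/mol.

And the barriers at the level of the geometries themselves? The barrier in electronic energy above the separated molecules at B3LYP-D3(BJ)/def2-SVP in the gas phase for the 4-methoxyphenyl member, 15.1 kcal/mol, is lower than that for the (trimethylsilyl)methyl member, 16.6 kcal/mol.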